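On the alkene side of `[N-:1]=[N+:9]=[O:2].CCOC(=O)/[CH:8]=[CH:4]/C>>CCOC(=O)[C@H:8]1[O:2][N:9]=[N:1][C@@H:4]1C`, an ethyl ester group sits on C8 and a methyl group sits on C4, and each of these two carbons carries one hydrogen. The ester's carbonyl carbon is bonded directly to C8, and the ester and methyl groups are drawn trans across the double bond C8-C4. The step drawn here, read from left to right, is a 1,3-dipolar cycloaddition of nitrous oxide to an alkene. The other partner, `[N-:1]=[N+:9]=[O:2]`, is a chain of three atoms with N9 in the middle, a formal positive charge on N9, a formal negative charge on the end atom N1, and O2 at the other end. Neither end carries any further group. Two bonds form: O2-C8 joins the oxygen end of the chain to the carbon with the ester group, and N1-C4 joins the nitrogen end to the carbon with the methyl group. C8-C4 drops to a single bond, and O2-N9 drops to a single bond. The product, `CCOC(=O)[C@H:8]1[O:2][N:9]=[N:1][C@@H:4]1C`, holds a new ring of five atoms. In it C8 now bears O2, the ester group and its hydrogen, C4 now bears N1, the methyl group and its hydrogen, and both carbons are drawn as stereocentres. The formal charges on N1 and N9 are gone.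

Both barriers count from the separated molecules, at B3LYP-D3(BJ)/def2-SVP, with geometries and harmonic frequencies of that level, as ideal gases at 298.15 K and 1 atm each; in this class two molecules meet at the saddle point. To the electronic barrier are added the changes in zero-point energy and thermal enthalpy and the entropy term, which is minus the temperature times the change in entropy. This step has an electronic barrier of 24.8 kcal/mol; in free energy it stands at 36.7 kcal/mol: a correction of +11.9 kcal/mol. By itself the entropy term is +11.7 kcal/mol: two molecules that moved freely are one unit at the saddle point, and that motion is now vibration. Over 80 counted steps of the class: a median correction of +12.0 kcal/mol, +11.7 kcal/mol to +12.4 kcal/mol for four in five; this step's correction lies inside that range. To estimate a further step of this class, add 12.0 kcal/mol to its electronic barrier and expect to be within 0.4 kcal/mol, as for at least four in five counted steps. Checked on this step itself: 36.8 kcal/mol from the rule, 36.7 kcal/mol from the calculation, a distance of 0.1 kcal/mol, inside the margin.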